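A: Look at the neighbours of the reacting atoms in `COc1ccccc1[C:1]1=[C:3](C)[CH2:4][S:5](=O)(=O)[CH2:8]1`. S5 carries two oxygens and is bonded to the methylene carbons C4 and C8.

B: And the next atoms round the ring?

A: C4 is joined to C3, which bears the methyl group. C8 is joined to C1, which bears the ortho-methoxyphenyl ring. C1 and C3 share the ring's double bond.

B: How large is the ring?

A: The reactant is a five-membered cyclic sulfone, and its ring holds one sulfur atom and four carbons.

B: What comes out at the other end?

A: The products are the diene `[CH2:4]=[C:3](C)[C:1](=[CH2:8])c1ccccc1OC` and sulfur dioxide, `O=[S:5]=O`. S5 leaves with both of its oxygens. C4-S5 breaks and C8-S5 breaks in the same step. C4-C3 rises to a double bond, C1-C8 rises to a double bond, and C3-C1 drops to a single bond.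

B: The methyl group and the aryl ring stay where they are?

A: Yes, each stays on its carbon. C4 and C8 both become methylene ends of the diene, but their neighbours differ: C4 is attached to the methyl-bearing carbon, C8 to the aryl-bearing one.

B: Then three things are open. How high is the barrier? Where along the path does the transition state lie? And do the two carbon-sulfur bonds change together or one after the other?

A: Let us walk the path from the reactant end. What follows is electronic energy at B3LYP-D3(BJ)/def2-SVP in the gas phase wherever nothing else is named, with each barrier counted from the minimum at the reactant end of the path. Also, the bond orders are of Wiberg's kind, in the IAO basis.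

B: What do the two bonds to S5 look like close to the top?

A: In the calculation, at 50% of the stretch of the path in which the bonds change the electronic energy at B3LYP-D3(BJ)/def2-SVP in the gas phase is 20.1 kcal/mol above the minimum at the reactant end of the path, with C4-S5 at 2.43 Å (bond order 0.30), C8-S5 at 2.14 Å (0.46).

B: How high is the step, then?

A: The calculation assigns it a barrier of 20.1 kcal/mol in electronic energy above the minimum at the reactant end of the path at B3LYP-D3(BJ)/def2-SVP in the gas phase. Beside that stands a barrier of 35.1 kcal/mol in electronic energy above the minimum at the reactant end of the path at ωB97M-V/def2-TZVP//B3LYP-D3(BJ)/def2-SVP in the gas phase.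

B: Where exactly is the saddle point?

A: The transition state comes at 51% of the stretch of the path in which the bonds change, and judged by how far the bond changes have come, the transition state is central.

B: Now the question of the two bonds. Do they go as a pair, or does the path break up into separate events?

A: Along the path the bonds change in one stage. For the two bonds to S5, C4-S5 is half changed at 43% of the stretch of the path in which the bonds change, and C8-S5 is half changed at 55% of that stretch.

B: Beyond the top, how do the bonds to S5 stand as sulfur dioxide departs?

A: Next on the path, at 75% of the stretch of the path in which the bonds change the electronic energy at B3LYP-D3(BJ)/def2-SVP in the gas phase is 15.6 kcal/mol above the minimum at the reactant end of the path, with C4-S5 at 2.67 Å (bond order 0.11), C8-S5 at 2.43 Å (0.21).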